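`C[N+:2]([B-:1](F)(F)[CH2:4][C:8](c1ccoc1)=[CH2:9])=[CH2:7]>>C[N:2]([B:1](F)F)[CH2:7][CH2:9][C:8](c1ccoc1)=[CH2:4]`

`C[N+:2]([B-:1](F)(F)[CH2:4][C:8](c1cccc(C#N)c1)=[CH2:9])=[CH2:7]>>C[N:2]([B:1](F)F)[CH2:7][CH2:9][C:8](c1cccc(C#N)c1)=[CH2:4]`

One class holds both reactions shown: taken from left to right as drawn, either one is a transfer of the allyl group from boron to the imine carbon within the adduct of an allylborane with an imine, over a ring of six, giving an aminoborane.

Same in both members: the labelled atoms B1, N2, C4, C7, C8 and C9, and every bond change among them, which lets one account cover the 3-furyl member and the 3-cyanophenyl member at once.

Left-hand side: one molecule with boron and nitrogen bonded to each other, B1 carrying a formal minus charge and N2 a formal plus charge. B1 also carries two fluorines and C4. N2 also carries a methyl group and is double-bonded to the methylene C7. C4 is a methylene joined to C8, and C8 is double-bonded to the methylene C9.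

Right-hand side: again one molecule, now with no formal charges. B1 has three neighbours, the two fluorines and N2. The chain from N2 reads C7, C9, C8, and C4 is a terminal methylene on C8.

New on the right: C9-C7 forms. Gone: C4-B1 breaks. C8-C4 rises to a double bond. C9-C8 drops to a single bond, and N2-C7 drops to a single bond.

The one changed group is the ring on C8. In the 3-furyl member it has four carbons and one oxygen, and it is bonded to C8 through a ring carbon that is not next to the oxygen. In the 3-cyanophenyl member it has six carbons, with the cyano group meta to the bond to C8. On both sides of both reactions the ring stands directly on C8, an atom whose bonds change; the cyano group is further off, out on the ring.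

Reactants and products keep their gas-phase structures, and the solvent model is applied to these in a single-point calculation; what is compared throughout is the electronic reaction energy at B3LYP-D3(BJ)/def2-SVP; either member's reaction energy is a difference between the reactant and the product, each at its lowest located minimum: right-hand side less left-hand side; which member has the lower, that is the more negative, reaction energy is said only for differences above 1.0 kcal/mol.

For the reaction energy in the gas phase the calculation returns -22.7 kcal/mol for the 3-furyl member and -24.0 kcal/mol for the 3-cyanophenyl member; the two differ by 1.3 kcal/mol, with the 3-cyanophenyl member the lower.

In a conductor-like polarizable continuum model of acetonitrile the 3-furyl member shows a reaction energy of -17.4 kcal/mol, the 3-cyanophenyl member one of -18.8 kcal/mol; the 3-cyanophenyl member's reaction energy is the lower of the two, by 1.4 kcal/mol.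

On paper, the 3-cyanophenyl member's reaction forwards and the 3-furyl member's backwards add up to an exchange, whose energy is the 3-cyanophenyl member's reaction energy less the 3-furyl member's.

The shifts from the gas phase to the conductor-like model of acetonitrile are +5.3 kcal/mol (the 3-furyl member) and +5.2 kcal/mol (the 3-cyanophenyl member); the difference between the two changes by 0.1 kcal/mol, from -1.3 kcal/mol to -1.4 kcal/mol.

Within the class (182 counted pairs from 134 reactions), the median shift of a reaction energy is 5.5 kcal/mol in size, the median change of a difference 0.6 kcal/mol; eight in ten differences change by 1.2 kcal/mol or less; 102 pairs can be ranked in the gas phase, and in the conductor-like model of acetonitrile the ranking is unchanged in 86, reversed in none and lost, as too close, in 16; this pair is one of the pairs counted for the class.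

Given a further pair from this class, estimate the difference in the conductor-like model of acetonitrile by the one in the gas phase; eight times out of ten the two lie within 1.2 kcal/mol; of the 102 ranked pairs the ranking survives in 86; one reaction energy alone shifts by 5.5 kcal/mol in the median, at least double the 0.6 kcal/mol of a difference; the 1.2 kcal/mol reflects how the differences scatter, not how accurate the continuum model is.

In this pair the difference changes by 0.1 kcal/mol, within the rule's 1.2 kcal/mol; the 3-cyanophenyl member stays the lower member, in the gas phase and in the conductor-like model of acetonitrile.

How often such an estimate holds was counted on some computed cases of the class; for further cases it may hold less often.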